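A: The forecaster could see the structures, the bonds that change, the level and the medium; it could see no number of the calculation.

B: Then start from the structures. What is the step as drawn?

A: The step runs `C[S@+:9]([CH2:5][C:7](C1OCCO1)=[CH2:6])[CH2-:1]>>C[S:9][CH2:1][CH2:6][C:7](C1OCCO1)=[CH2:5]`.

A: As drawn, from left to right, this step is a [2,3]-sigmatropic rearrangement of an allylic sulfonium or ammonium ylide.

B: Which atoms matter on the left of the arrow?

A: C1 bears the negative charge and is bonded to S9, which bears the positive charge. S9 also carries a methyl group and C5. C5 is joined to C7, and C7 carries a dioxolane ring and the double bond to C6. As drawn, C6-C1 forms and C5-S9 breaks, while C6-C7 drops to a single bond and C7-C5 rises to a double bond. On the right of the arrow S9 is neutral and bonded to C1 and the methyl group, and C1 is now bonded to C6.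

B: What could anyone make of that with no computer at hand?

A: The forecaster reasoned that the lone pair on C1 would attack C6 in one motion with the stretching of C5-S9. It argued that the formal charges would cancel in the neutral thioether.

B: And the height of the path?

A: The forecaster assumed that charge neutralisation would drive the shift, and it guessed a value for the barrier on those grounds.

B: What about the geometry of the transition state?

A: The forecaster reasoned that the ylide would lie far above the thioether. The transition state should then look like the reactant and count as early. C5-S9 should be stretched only in part, and C6-C1 should still be an open contact. The forecaster guessed a distance for each of these two bonds.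

B: Good, now the calculation. How high is the path?

A: The setting, unless another is named: electronic energy, ωB97M-V/def2-TZVP//B3LYP-D3(BJ)/def2-SVP, the gas phase, with a barrier measured from the minimum at the reactant end of the path. For the step as a whole, the calculation gives a -53.5 kcal/mol reaction energy in electronic energy between the minima at the two ends of the path at ωB97M-V/def2-TZVP//B3LYP-D3(BJ)/def2-SVP in the gas phase. The climb itself comes out as a 7.0 kcal/mol barrier in electronic energy above the minimum at the reactant end of the path at ωB97M-V/def2-TZVP//B3LYP-D3(BJ)/def2-SVP in the gas phase. The blind forecast of 12.0 kcal/mol for the barrier in electronic energy above the minimum at the reactant end of the path at ωB97M-V/def2-TZVP//B3LYP-D3(BJ)/def2-SVP in the gas phase lies 5.0 kcal/mol over the calculated value.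

B: Now the two bonds. Take the one that forms.

A: The path ends at a C6-C1 distance of 1.53 Å at the product end of the path. The saddle point shows a C6-C1 distance of 2.87 Å at the transition state. The forecast of 2.25 Å for C6-C1 is 0.62 Å shorter than the calculated value.

B: And the one that breaks?

A: The path starts at a C5-S9 distance of 1.99 Å at the reactant end of the path. The saddle point has a C5-S9 distance of 2.28 Å at the transition state. The forecast of 2.35 Å for C5-S9 is 0.07 Å longer than the calculated value and counts as a hit.

B: What motion carries the molecule across that point?

A: The optimised structure has a single imaginary frequency of 181i cm-1. C6-C1 makes up 66% of the stretching of the two forming and breaking bonds in the imaginary mode, and C5-S9 makes up 34% of the stretching of the two forming and breaking bonds in the imaginary mode.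

B: How does the bonding stand at that moment?

A: By bond order is meant the Wiberg bond order in the IAO basis, by charge the IAO charge, at B3LYP-D3(BJ)/def2-SVP. The new bond stands at a bond order of 0.19 for C6-C1 at the transition state, and the old one at a bond order of 0.42 for C5-S9. Around C7 the structure has a bond order of 1.25 for C7-C5 and a bond order of 1.69 for C6-C7, next to a bond order of 1.37 for S9-C1.

B: And the charges on sulfur and on the ylide carbon?

A: The path opens with S9 with a charge of 0.70 e at the reactant end of the path and C1 with a charge of -0.77 e. The saddle point carries S9 with a charge of 0.57 e at the transition state and C1 with a charge of -0.65 e.

B: Put the bonding as progress along each of the two bonds.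

A: C6-C1 has covered 14% of the way to its product bond order, and C5-S9 has covered 36% of the way to its product bond order. C5-S9 is further along than C6-C1 at the transition state. On average the two forming and breaking bonds stand at 25% of their change in bond order at the transition state.

B: That leaves the overall look of the transition state.

A: The blind forecast that the transition state would be early holds: this is an early transition state.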